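`C[c:5]1[c:1](N)o[nH:2][c:4]1=[O:8]`

Four atoms carry the change: C1, N2, C4 and C5 close into a ring of four reacting atoms at the saddle point. Before any energy, what do the structures say? The reactant `C[c:5]1[c:1](N)o[nH:2][c:4]1=[O:8]` is a five-membered ring in which N2 is bonded to the ring oxygen and to the carbonyl carbon C4, while C5, which bears the methyl group, links C4 to C1, the carbon with the amino group. In the product `C[C:5]([C@:1]1(N)O[NH:2]1)=[C:4]=[O:8]` N2 sits in a three-membered ring with C1 and the same oxygen. So N2-C1 forms and N2-C4 breaks. C1-C5 drops to a single bond. C4-C5 rises to a double bond, which leaves C4 doubly bonded on one side to C5 and on the other to O8.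

How high is the climb, and what has to be fixed before a number means anything? A convention comes in here: unless something else is named, an energy here is an electronic energy at B3LYP-D3(BJ)/def2-SVP in the gas phase, and a barrier is counted from the minimum at the reactant end of the path. The saddle point and the minima on both sides were optimised at B3LYP-D3(BJ)/def2-SVP, and every other level is a single point on those geometries. For the climb from the five-membered ring the calculation gives a barrier of 71.0 kcal/mol in electronic energy above the minimum at the reactant end of the path at B3LYP-D3(BJ)/def2-SVP in the gas phase. For the way across to the product it gives a reaction energy in electronic energy between the minima at the two ends of the path at B3LYP-D3(BJ)/def2-SVP in the gas phase that comes to 50.5 kcal/mol.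

How much does each number depend on the level that produced it? What does a second level give for the same climb? The calculation gives a barrier of 70.8 kcal/mol in electronic energy above the minimum at the reactant end of the path at M06-2X/def2-TZVP//B3LYP-D3(BJ)/def2-SVP in the gas phase. Set against B3LYP-D3(BJ)/def2-SVP, M06-2X/def2-TZVP//B3LYP-D3(BJ)/def2-SVP moves the barrier, counted from the minimum at the reactant end of the path, by 0.2 kcal/mol, which counts as about the same, both in electronic energy in the gas phase. For the two ends of the path it gives a reaction energy in electronic energy between the minima at the two ends of the path at M06-2X/def2-TZVP//B3LYP-D3(BJ)/def2-SVP in the gas phase that comes to 45.0 kcal/mol.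

What does the remaining level say of the same step? The calculation gives a barrier of 69.5 kcal/mol in electronic energy above the minimum at the reactant end of the path at ωB97M-V/def2-TZVP//B3LYP-D3(BJ)/def2-SVP in the gas phase. Between reactant and product it gives a reaction energy in electronic energy between the minima at the two ends of the path at ωB97M-V/def2-TZVP//B3LYP-D3(BJ)/def2-SVP in the gas phase that comes to 45.7 kcal/mol. As for the barrier's shift, set against B3LYP-D3(BJ)/def2-SVP, ωB97M-V/def2-TZVP//B3LYP-D3(BJ)/def2-SVP lowers the barrier, counted from the minimum at the reactant end of the path, by 1.5 kcal/mol, both in electronic energy in the gas phase.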